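Notes to self on this step: `CCOC1=[CH:2][C@@H:4]2[N:10]=[N:5][C@@:3]1(C)[N:1]=[N:9]2>>CCOc1[c:3](C)[n:5][n:10][cH:4][cH:2]1.[N:9]#[N:1]`.

Seeing the bridged bicycle, the forecaster reasoned that the step would expel the bridge of N1 and N9 as dinitrogen. It reasoned that the remaining six-membered ring would end up with two adjacent nitrogens and three conjugated double bonds.

The step drawn here, read from left to right, is a retro-Diels-Alder loss of dinitrogen from the bicyclic adduct of an azine and an alkyne.

Reading the drawing: C3 and C4 are the bridgeheads. Three bridges span them: N1 and N9, N5 and N10, and the alkene made of C2 and the ethoxy-bearing carbon. C3 bears the methyl group and is bonded to the ethoxy-bearing carbon, while C4 bears one hydrogen and is bonded to C2. C3-N1 and N9-C4 are the two bonds that break.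

The forecaster concluded that a very stable small molecule plus a conjugated ring would make the step strongly exothermic. The forecaster inferred an early transition state from that, with the two breaking bonds only moderately stretched. The forecaster judged the two bonds to be inequivalent. The forecaster thought that C3 should carry developing positive character better than C4, since the methyl group and the ethoxy-bearing carbon would help there, but was probably mistaken about the ethoxy-bearing carbon, whose oxygen donates through C2 toward C4 rather than C3. On the forecaster's premise, C3-N1 should be the longer of the two at the transition state. The forecaster assumed that the weak carbon-nitrogen bonds next to the azo units would keep the barrier low. The forecaster guessed a figure for the barrier and one for each length on that reasoning.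

Now the path itself. The path has a single stage.

Energies next. The level is PBE0-D3(BJ)/def2-SVP//B3LYP-D3(BJ)/def2-SVP in the gas phase and the energies are given in electronic energy, unless something else is named; a barrier is counted from the reactant at its lowest located minimum. For the whole step the calculation arrives at a reaction energy in electronic energy between the separate, relaxed molecules of the two sides at PBE0-D3(BJ)/def2-SVP//B3LYP-D3(BJ)/def2-SVP in the gas phase that comes to -54.7 kcal/mol. The climb comes out as a barrier of 3.3 kcal/mol in electronic energy above the reactant at its lowest located minimum at PBE0-D3(BJ)/def2-SVP//B3LYP-D3(BJ)/def2-SVP in the gas phase. The blind forecast of 16.0 kcal/mol for the barrier in electronic energy above the reactant at its lowest located minimum at PBE0-D3(BJ)/def2-SVP//B3LYP-D3(BJ)/def2-SVP in the gas phase was 12.7 kcal/mol too high.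

Now the geometry of the breaking bonds. The path opens with C3-N1 at 1.53 Å at the reactant end of the path and reaches C3-N1 at 1.68 Å at the transition state. The forecast of 2.10 Å for C3-N1 was 0.42 Å too long.

The other breaking bond starts from N9-C4 at 1.52 Å at the reactant end of the path and reaches N9-C4 at 1.68 Å at the transition state. The forecast of 1.98 Å for N9-C4 was 0.30 Å too long. C3-N1 at the transition state, 1.68 Å, and N9-C4, 1.68 Å, are about the same.

How far have the bonds come? Charges are IAO charges and bond orders are Wiberg bond orders in the IAO basis, at B3LYP-D3(BJ)/def2-SVP. The bonds that break stand at C3-N1 with a bond order of 0.71 at the transition state and N9-C4 with a bond order of 0.72. The nitrogen pair on its way out carries N1-N9 with a bond order of 2.19. Around the ring come C3-N5 with a bond order of 1.02, C4-N10 with a bond order of 1.04 and C4-C2 with a bond order of 1.09. Between the two ring nitrogens stands N10-N5 with a bond order of 1.82.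

Along the path N9-C4 and C3-N1 change together, and at the transition state, N9-C4 and C3-N1 are about equally far along. The two breaking bonds have made 21% of their change in bond order on average at the transition state.

That leaves the position of the saddle point along the path. The blind forecast that the transition state would be early holds: the transition state is early. PBE0-D3(BJ)/def2-SVP puts this step's reaction energy too high: on the same geometries ωB97M-V/def2-TZVP gives -63.4 kcal/mol.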